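A: Start from the drawn molecule, `C[CH:6]([O:7][NH:4]C(N)=O)[CH3:3]`. C6 is a carbon that carries two methyl groups, one hydrogen and O7. O7 is bonded to N4, and N4 holds H4 and a carbamoyl group.

B: Which bonds are in play at the fork?

A: Path 2 is `C[CH:6]([O:7][NH:4]C(N)=O)[CH3:3]>>C/[CH:6]=[O+:7]\[N:4]=C(/N)[O-].[CH4:3]`. C6-C3 breaks, N4-H4 breaks and C3-H4 forms, which releases methane. Path 1 is `C[CH:6](C)[O:7][NH:4]C(N)=O>>C[CH:6](C)[N@H+:4](C(N)=O)[O-:7]`. C6-O7 breaks and C6-N4 forms, and the isopropyl group ends up on nitrogen beside a formally negative oxygen.

B: What would one say from the structures alone?

A: The forecaster reasoned that path 1 trades a single sigma bond for another one. It thought that the migrating carbon could spread positive character over its two methyl groups. For path 2 the forecaster argued that an unactivated carbon-carbon bond and the bond from nitrogen to hydrogen would have to stretch within one cyclic arrangement. It expected the fragment left behind to carry an uncomfortable separation of charge. The forecaster expected that path 1 would have the lower barrier, and it guessed a wide margin.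

B: Before any energy, the convention.

A: Here barriers are counted from the minimum at the reactant end of the path; unless something else is named they are given in electronic energy, in the gas phase, at ωB97M-V/def2-TZVP//B3LYP-D3(BJ)/def2-SVP. On the ranking, the blind forecast that path 1 would have the lower barrier holds: the barrier in electronic energy above the minimum at the reactant end of the path at ωB97M-V/def2-TZVP//B3LYP-D3(BJ)/def2-SVP in the gas phase on path 1, 72.6 kcal/mol, is lower than that on path 2, 87.8 kcal/mol.

B: And the distance between the two paths?

A: The barrier in electronic energy above the minimum at the reactant end of the path at ωB97M-V/def2-TZVP//B3LYP-D3(BJ)/def2-SVP in the gas phase of path 2 lies 15.2 kcal/mol above that of path 1. The blind forecast of 20.0 kcal/mol for the gap by which path 1 would lie below the other, both barriers taken in electronic energy above the minimum at the reactant end of the path at ωB97M-V/def2-TZVP//B3LYP-D3(BJ)/def2-SVP in the gas phase, came out 4.8 kcal/mol too large.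

B: What about the geometry's own level?

A: There path 2 shows a barrier of 84.9 kcal/mol in electronic energy above the minimum at the reactant end of the path at B3LYP-D3(BJ)/def2-SVP in the gas phase on path 2. Path 1 has a barrier of 73.5 kcal/mol in electronic energy above the minimum at the reactant end of the path at B3LYP-D3(BJ)/def2-SVP in the gas phase on path 1.

B: Where do the products lie?

A: For the two ends of each path, the reaction energy in electronic energy between the minima at the two ends of the path at ωB97M-V/def2-TZVP//B3LYP-D3(BJ)/def2-SVP in the gas phase on path 1, 18.7 kcal/mol, is lower than that on path 2, 61.0 kcal/mol.

B: Now the saddle points themselves. How far have the bonds come?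

A: A definition is needed: by bond order is meant the Wiberg bond order in the IAO basis, by charge the IAO charge, at B3LYP-D3(BJ)/def2-SVP. For the methane loss, on average the three forming and breaking bonds stand at 63% of their change in bond order at the transition state of path 2, and the transition state of path 2 is late.

B: Do its bonds move as a set?

A: C6-C3 and N4-H4 are about equally far along at the transition state of path 2, and N4-H4 and C3-H4 are about equally far along at the transition state of path 2.

B: And the shift of the isopropyl group?

A: In the calculation on average the two forming and breaking bonds stand at 59% of their change in bond order at the transition state of path 1, and the transition state of path 1 is central. As to its two bonds, at the transition state of path 1, C6-N4 is less advanced than C6-O7.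

B: How do the two compare in synchronicity?

A: Side by side, the synchronicity at the transition state of path 1, 0.74, is smaller than that at the transition state of path 2, 0.97.

B: Where does the charge sit?

A: The saddle point of the methane loss has C3 with a charge of -0.57 e at the transition state of path 2, H4 with a charge of 0.20 e and N4 with a charge of -0.27 e. The migration has O7 with a charge of -0.62 e at the transition state of path 1 and N4 with a charge of -0.13 e. For the carbon common to both, the charge on C6 at the transition state of path 1, 0.18 e, is more negative than that at the transition state of path 2, 0.21 e.

B: The verdict, then?

A: By the computed barriers, path 1 is favoured over path 2, of the paths computed.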